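`C[N:3]=[N+:8]=[CH-:6].[H][H]`

Student: How high is the barrier when dihydrogen adds across this dipole, and how much does the number depend on the level at which it is evaluated?

Tutor: Start with the ring. At the saddle point the reacting atoms form a ring of five: C6, N8 and N3 from `C[N:3]=[N+:8]=[CH-:6]`, and Ha and Hb from `[H][H]`. Read the drawn structures around that ring. C6 is the carbon end and carries a formal negative charge, N8 in the middle carries a formal positive charge, and N3 bears the methyl group. In the same step Hb-Ha breaks, C6-Ha forms and N3-Hb forms. The product is `C[NH:3][N:8]=[CH2:6]`, where N3 holds both its methyl group and Hb, and C6 has become a methylene end. The whole change reads `C[N:3]=[N+:8]=[CH-:6].[H][H]>>C[NH:3][N:8]=[CH2:6]`.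

Now to the energy. The saddle point and the minima on both sides were optimised at B3LYP-D3(BJ)/def2-SVP, and every other level is a single point on those geometries. As a convention, energies are given in electronic energy at B3LYP-D3(BJ)/def2-SVP in the gas phase, unless something else is named, and a barrier is counted from the separated molecules. What does the climb cost at the geometry's own level? The calculation gives a barrier of 15.6 kcal/mol in electronic energy above the separated molecules at B3LYP-D3(BJ)/def2-SVP in the gas phase.

What happens to that number with another functional and the other basis set? Take the two remaining levels by name, one functional and then the next. For the one, the calculation gives a barrier of 21.9 kcal/mol in electronic energy above the separated molecules at M06-2X/def2-TZVP//B3LYP-D3(BJ)/def2-SVP in the gas phase. Against the starting value, going from B3LYP-D3(BJ)/def2-SVP to M06-2X/def2-TZVP//B3LYP-D3(BJ)/def2-SVP, in electronic energy in the gas phase, raises the barrier, counted from the separated molecules, by 6.3 kcal/mol. For the other, the calculation gives a barrier of 18.7 kcal/mol in electronic energy above the separated molecules at ωB97M-V/def2-TZVP//B3LYP-D3(BJ)/def2-SVP in the gas phase. Here, going from B3LYP-D3(BJ)/def2-SVP to ωB97M-V/def2-TZVP//B3LYP-D3(BJ)/def2-SVP, in electronic energy in the gas phase, raises the barrier, counted from the separated molecules, by 3.1 kcal/mol.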